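`C[C:8]#[N+:10][CH-:4][C:7](Oc1ccccc1)=[C:1](C)[CH3:6]>>C/[CH:8]=[N:10]/[CH:4]=[C:7](/Oc1ccccc1)[C:1](C)=[CH2:6]`

`CO[C:7]([CH-:4][N+:10]#[C:8]C)=[C:1](C)[CH3:6]>>CO/[C:7](=[CH:4]/[N:10]=[CH:8]/C)[C:1](C)=[CH2:6]`

Read from left to right, both reactions drawn here are of one class: each is a [1,6] shift of hydrogen from a methyl group, cis to the dipole on the far carbon of the vinyl group, to the nitrile carbon of a C-vinyl nitrile ylide, giving a 2-azatriene.

The two structures differ at one place: the group on C7 is a phenoxy group in the phenoxy member and a methoxy group in the methoxy member. In the phenoxy member an oxygen atom links C7 to a benzene ring of six carbons; in the methoxy member that oxygen atom carries a methyl group. Each reactant is an open chain with formal charges: N10 bears the positive charge, and C4, a carbon with one hydrogen, bears the negative charge. C8 carries a methyl group and is triply bonded to N10. C4 is joined to C7, and C7 is double-bonded to C1. C1 carries one methyl group and also C6, the carbon of a second methyl group, which bears H6.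

In both members H6-C8 forms and H6-C6 breaks. C6-C1 rises to a double bond, C1-C7 drops to a single bond and C7-C4 rises to a double bond, while the triple bond at the nitrile carbon is drawn as a double bond in the product. The varied group stands on C7, an atom that has no bond to H6 in either structure; C7 lies two bonds from C6 and three bonds from C8, and it is next to C1 and C4. Each product is a neutral open chain with three double bonds, from C6 to C1, from C7 to C4 and from the nitrile carbon to N10; C8 bears the former H6 and its methyl group, and C7 bears the phenoxy or methoxy group.

No structure is optimised anew for either level: the geometries are those of B3LYP-D3(BJ)/def2-SVP; either member's barrier starts from the reactant at its lowest located minimum; electronic energy and the gas phase apply to every barrier here; no lower barrier is named where the two lie within 1.0 kcal/mol. The phenoxy member's barrier stands at 16.7 kcal/mol and the methoxy member's at 17.9 kcal/mol at M06-2X/def2-TZVP, a gap of 1.2 kcal/mol with the phenoxy member as the lower. The barriers at ωB97M-V/def2-TZVP are 15.9 kcal/mol for the phenoxy member and 17.0 kcal/mol for the methoxy member; the gap is 1.1 kcal/mol, and the lower barrier is the phenoxy member's. Going from M06-2X/def2-TZVP to ωB97M-V/def2-TZVP, the barrier of the phenoxy member moves by -0.8 kcal/mol, that of the methoxy member by -0.9 kcal/mol; the methoxy member's barrier less the phenoxy member's makes a gap of +1.2 kcal/mol before the change and of +1.1 kcal/mol after, a move of 0.1 kcal/mol. Across 162 counted pairs of 148 reactions in this class, 0.9 kcal/mol is the median size of a barrier's move and 0.1 kcal/mol that of a gap's; eight of ten gaps move by 0.3 kcal/mol or less; where the gap is called at M06-2X/def2-TZVP, in 58 pairs, the order holds at ωB97M-V/def2-TZVP in 56, turns in none and is too close to call in 2; this pair is among those counted. Turning to a further pair of the class, carry the gap over from M06-2X/def2-TZVP to ωB97M-V/def2-TZVP unchanged and allow 0.3 kcal/mol, which covers eight cases of ten; a barrier by itself moves by 0.9 kcal/mol in the median, at least twice as far as a gap (0.1 kcal/mol); how true either level is lies outside these numbers. Worked on this pair: a move of 0.1 kcal/mol, within the allowance of 0.3 kcal/mol; the pair's order holds: the phenoxy member has the lower barrier at M06-2X/def2-TZVP and at ωB97M-V/def2-TZVP.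

How often such an estimate holds was counted on some computed cases of the class; for further cases it may hold less often.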